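On seeing the two structures, the forecaster thought of a cycloaddition in which a two-atom nitroso unit meets a four-carbon diene. Let us put the molecules on the board before we follow that thought: partner A is `[CH2:7]=[CH:4]/[CH:8]=[CH:1]/C1CC1`, which bears C1, C4, C7 and C8, and partner B is `C[N:9]=[O:5]`, which bears O5 and N9. As drawn, two new bonds are needed. C1-N9 forms at the carbon that bears the cyclopropyl ring, and C7-O5 forms at the methylene end. The product `CN1OCC=C[C@@H]1C1CC1` is a six-membered ring holding nitrogen and oxygen side by side.

Now the reasoning. The forecaster argued that the nitroso group has a low-lying empty orbital, so the barrier should be small. It reasoned that the cyclopropyl group would push the filled orbital of the diene upward, and it expected the barrier to come down a bit further for that. On the geometry, the forecaster judged nitrogen to be the more electrophilic end, so its bond to carbon should be the more advanced of the two. It thought that the cyclopropyl group would steady positive character on its carbon and delay that bond slightly, so the two distances were expected to lie close to one another. Finally, the forecaster reasoned that a small barrier and a strong release of energy should leave the saddle point looking like the starting molecules, with both new bonds still long.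

We turn to the optimised saddle point, where the reacting atoms form a ring of six atoms, endo. On the nitrogen side we find C1-N9 at 1.90 Å at the transition state. The forecast of 2.15 Å for C1-N9 was 0.25 Å too long. On the oxygen side the structure has C7-O5 at 2.55 Å. For this second distance, the forecast of 2.25 Å for C7-O5 was 0.30 Å too short.

How far have the bonds come at that point? We need a convention for that: the bond orders are of Wiberg's kind, in the IAO basis, at B3LYP-D3(BJ)/def2-SVP. By that count, C1-N9 has covered 46% of the way to its product bond order at the transition state, and C7-O5 has covered 16% of the way to its product bond order. Across the pair, the two forming bonds have made 31% of their change in bond order on average. As to where the saddle point sits on the path, the blind forecast that the transition state would be early holds: the saddle point is early.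

What remains is the height. A word on bookkeeping: unless something else is named, an energy here is an electronic energy at ωB97M-V/def2-TZVP on geometries from B3LYP-D3(BJ)/def2-SVP in the gas phase, and a barrier is counted from the separated molecules. With other functionals on the same geometry we see an 8.4 kcal/mol barrier in electronic energy above the separated molecules at B3LYP-D3(BJ)/def2-TZVP//B3LYP-D3(BJ)/def2-SVP in the gas phase, and next to it a 10.7 kcal/mol barrier in electronic energy above the separated molecules at ωB97X-D/6-311+G(d,p)//B3LYP-D3(BJ)/def2-SVP in the gas phase. The number we came for is a 12.8 kcal/mol barrier in electronic energy above the separated molecules at ωB97M-V/def2-TZVP//B3LYP-D3(BJ)/def2-SVP in the gas phase. The blind forecast of 11.0 kcal/mol for the barrier in electronic energy above the separated molecules at ωB97M-V/def2-TZVP//B3LYP-D3(BJ)/def2-SVP in the gas phase was 1.8 kcal/mol too low, which counts as a hit.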